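Look at what sits on the reacting atoms in `CC(=O)[C:6]#[N+:9][O-:8].COC[C:3]#[C:2]C>>COC[c:3]1[c:6](C(C)=O)[n:9][o:8][c:2]1C`. In the nitrile oxide `CC(=O)[C:6]#[N+:9][O-:8]`, C6 carries an acetyl group and is triply bonded to N9; N9 bears the positive formal charge, and O8, bonded to N9, bears the negative one. In the alkyne `C[C:2]#[C:3]COC`, C3 carries a methoxymethyl group and C2 a methyl group. The step drawn here, read from left to right, is a 1,3-dipolar cycloaddition of a nitrile oxide to an alkyne. Which atoms meet? You join the carbon end of the nitrile oxide to C3 and its oxygen end to C2: C6-C3 forms, and O8-C2 forms. What do you get? The product `COC[c:3]1[c:6](C(C)=O)[n:9][o:8][c:2]1C` has a new five-membered ring of C3, C6, N9, O8 and C2, with no formal charges drawn. C6-N9 and C3-C2, triple as drawn in the reactants, are now bonds of that ring. The acetyl group on C6 and the methoxymethyl group on C3 now stand on neighbouring ring atoms, and the methyl-bearing C2 is bonded to O8. Both barriers are electronic energies in the gas phase, counted from the complex of the two partners, on geometries from B3LYP-D3(BJ)/def2-SVP. From M06-2X/def2-TZVP to ωB97M-V/def2-TZVP this step's barrier goes from 20.5 kcal/mol to 18.3 kcal/mol: by -2.2 kcal/mol. The moves of 37 steps computed alike in its class have the median -2.2 kcal/mol; eight of ten moves range from -3.4 kcal/mol to -1.4 kcal/mol: this step lies inside that span. The barrier at M06-2X/def2-TZVP with the class's median added came within 1.2 kcal/mol of the barrier at ωB97M-V/def2-TZVP in eight of ten or more of these steps: allow for as much on a next step of the class. With nothing added this step's barriers at M06-2X/def2-TZVP and at ωB97M-V/def2-TZVP lie 2.2 kcal/mol apart; the median puts the sum at 18.3 kcal/mol, a distance of 0.0 kcal/mol: within the allowance. This step is itself among the 37 steps counted.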